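I start with what is drawn. The bromo reaction is `BrC1(Br)CC(=[S:3])C1.C1CC1[C:9](=[O:8])[O:7][OH:10]>>BrC1(Br)CC(=[S:3]=[O:10])C1.C1CC1[C:9]([OH:8])=[O:7]`. The cyano reaction is `N#CC1(C#N)C[C:4](=[S:3])C1.C1CC1[C:9](=[O:8])[O:7][OH:10]>>N#CC1(C#N)C[C:4](=[S:3]=[O:10])C1.C1CC1[C:9]([OH:8])=[O:7]`. In both, the peracid is `[O:8]=[C:9]([O:7][OH:10])C1CC1`. Its chain runs from C9 through O7 to O10, and O10 carries H10. O8 is the carbonyl oxygen on C9. S3 stands on a ring carbon by a double bond. The ring in each molecule has four carbon atoms. The ring carbon across from the sulfur carries the one change: two bromines or two cyano groups. That carbon gains no bond and loses none. It is not next to S3 either. The change sits further off.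

What must happen at the reacting atoms? S3-O10 forms. O10-O7 breaks. O10-H10 breaks and H10-O8 forms. I count two bonds that form and two that break.

What would the distant group do? The forecaster reasoned that an electron-rich sulfur would push into the weak oxygen-oxygen bond. It reasoned that the barrier would depend on how much electron density the sulfur could offer. The forecaster argued that anything draining the sulfur would raise the barrier. The forecaster judged both pairs to be withdrawing groups acting through saturated carbons. The forecaster thought that two cyano groups would pull harder than two bromines. It expected the bromo member to have the lower barrier. It also guessed a size for the gap between the two barriers.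

What follows is electronic energy at ωB97M-V/def2-TZVP on geometries from B3LYP-D3(BJ)/def2-SVP in the gas phase, with each barrier counted from the separated molecules, wherever nothing else is named. On direction, the blind forecast that the bromo member would have the lower barrier holds: the barrier in electronic energy above the separated molecules at ωB97M-V/def2-TZVP//B3LYP-D3(BJ)/def2-SVP in the gas phase for the bromo member, 18.8 kcal/mol, is lower than that for the cyano member, 20.1 kcal/mol. The blind forecast of 1.5 kcal/mol for the gap by which the bromo member would lie below the other, both barriers taken in electronic energy above the separated molecules at ωB97M-V/def2-TZVP//B3LYP-D3(BJ)/def2-SVP in the gas phase, came out 0.2 kcal/mol too large, which counts as a hit. Member against member, the barrier in electronic energy above the separated molecules at ωB97M-V/def2-TZVP//B3LYP-D3(BJ)/def2-SVP in the gas phase of the cyano member lies 1.3 kcal/mol above that of the bromo member.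

Now I look inside each transition state, one bond at a time. Bond orders are Wiberg bond orders in the IAO basis and charges are IAO charges, at B3LYP-D3(BJ)/def2-SVP. The transition state is early in both members.

I begin at the sulfur. I take S3-O10 and set it beside O10-H10. S3-O10 is further along than O10-H10 at the transition state of the bromo member. At the transition state of the cyano member, S3-O10 is further along than O10-H10.

Then I take O10-O7 against that same oxygen-hydrogen bond. O10-O7 is further along than O10-H10 at the transition state of the bromo member. At the transition state of the cyano member, O10-O7 is further along than O10-H10.

Now the place where the proton lands, H10-O8. At the transition state of the bromo member, H10-O8 is less advanced than O10-O7. O10-O7 is further along than H10-O8 at the transition state of the cyano member. At the transition state of the cyano member, H10-O8 is less advanced than S3-O10.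

I stop reading single bonds here and take the broader measures. The two members are about the same in the mean share of their change in bond order that the four forming and breaking bonds have made, the charge on O10, the charge on H10, the charge on O7, the charge on O8 and the synchronicity, all at the transition state.

One atom remains to ask about: S3. The charge on S3 at the transition state of the cyano member, 0.36 e, is more positive than that at the transition state of the bromo member, 0.32 e.

Where does the step end? The bromo side ends as `O=S=C1CC(Br)(Br)C1` with the acid `O=C(O)C1CC1`. The cyano side ends as `N#CC1(C#N)CC(=S=O)C1` with the same acid. The calculation gives a reaction energy for the bromo member of -45.8 kcal/mol in electronic energy between the separate, relaxed molecules of the two sides at ωB97M-V/def2-TZVP//B3LYP-D3(BJ)/def2-SVP in the gas phase. Next to it stands a reaction energy for the cyano member of -44.8 kcal/mol in electronic energy between the separate, relaxed molecules of the two sides at ωB97M-V/def2-TZVP//B3LYP-D3(BJ)/def2-SVP in the gas phase.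

One comparison is left. The barrier in electronic energy above the separated molecules at B3LYP-D3(BJ)/def2-SVP in the gas phase for the cyano member, 9.6 kcal/mol, is higher than that for the bromo member, 8.1 kcal/mol.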